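In `[N-:5]=[N+:4]=[O:3].COB(OC)[CH:9]=[CH2:8]>>COB(OC)[C@@H:9]1[N:5]=[N:4][O:3][CH2:8]1`, the alkene carries a boron atom on C9, and that boron bears two methoxy groups; C9 also bears one hydrogen, while C8 is a methylene end with two hydrogens. The other reactant, `[N-:5]=[N+:4]=[O:3]`, is a chain of three atoms with O3 at one end, N5 at the other and N4 between them; N5 bears the formal negative charge, N4 the formal positive charge, and neither end carries a substituent. As drawn, from left to right, this step is a 1,3-dipolar cycloaddition of nitrous oxide to an alkene. Two bonds form: O3-C8 joins the oxygen end of the chain to the methylene carbon, and N5-C9 joins the nitrogen end to the boron-bearing carbon. The O3-N4 bond drops to a single bond, and the C8-C9 bond drops to a single bond. The product, `COB(OC)[C@@H:9]1[N:5]=[N:4][O:3][CH2:8]1`, has a new five-membered ring of C9, N5, N4, O3 and C8, with no formal charge on either nitrogen. C9 now bears boron, hydrogen, N5 and C8, and is a stereocentre as drawn. Gas phase, electronic energies, barriers from the separated molecules; the geometries come from B3LYP-D3(BJ)/def2-SVP. 27.9 kcal/mol at M06-2X/def2-TZVP, 25.3 kcal/mol at ωB97M-V/def2-TZVP: this step's barrier moves by -2.6 kcal/mol between the two. The median move among 284 steps of its class computed alike is -2.9 kcal/mol; eight of ten moves range from -3.3 kcal/mol to -2.6 kcal/mol: this step lies at the upper edge of that span. Take what M06-2X/def2-TZVP gives for the barrier of a next step computed alike, add the class's median, and the result estimates the ωB97M-V/def2-TZVP barrier within an allowance of 0.4 kcal/mol: no fewer than eight of ten counted steps lay within the allowance. On this step itself the barrier at M06-2X/def2-TZVP lies 2.6 kcal/mol from the one at ωB97M-V/def2-TZVP; the median added brings it to 25.0 kcal/mol, 0.3 kcal/mol away: within the allowance. This step is one of the 284 steps counted.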